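A diazo group and a ketone carbonyl sit next to each other at the end of a side chain on a nitro-bearing benzene ring: `O=[N+]([O-])c1cccc(C[CH2:1][C:4](=O)[CH:8]=[N+:3]=[N-:5])c1>>[N:5]#[N:3].O=[N+]([O-])c1cccc(C[CH2:1][CH:8]=[C:4]=O)c1`. As drawn, from left to right, this step is a Wolff rearrangement.

The left side is one molecule, a diazo ketone. Its carbonyl carbon C4 carries an oxygen and is bonded to two carbons, the methylene C1 and the diazo carbon C8. C8 bears one hydrogen and the nitrogen N3, which in turn is bonded to the end nitrogen N5, with a formal plus charge on N3 and a formal minus charge on N5. A second methylene links C1 to the ring, where the nitro group stands meta to the chain.

The right side is two molecules. One is dinitrogen, made of N3 and N5: N3-N5 rises to a triple bond, and both formal charges are gone. The other is a ketene, a neutral molecule with the nitro-bearing ring at one end of its chain and the oxygen on C4 at the other. C4-C8 rises to a double bond, so C4 has double bonds to both C8 and the oxygen. New on the product side is C1-C8, which joins the methylene to the carbon that bore the nitrogens. Gone are C1-C4 and C8-N3.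

The level is B3LYP-D3(BJ)/def2-SVP in the gas phase, for geometries and harmonic frequencies too; a reaction energy here is the product side's energy less the reactant side's, taken between the separate, relaxed molecules of the two sides; the class is one in which one molecule becomes two. The correction of this step is -2.8 kcal/mol: its reaction energy is -20.5 kcal/mol in electronic energy and -23.3 kcal/mol with zero-point energy. Zero-point energy is what vibrations hold even at absolute zero; where one molecule splits, some of its vibrations turn into translation and rotation of the two parts, which takes from the product side's zero-point energy. Whatever the class, over 8,144 computed steps in which one molecule becomes two, the largest with 24 non-hydrogen atoms, -3.8 kcal/mol is the median correction, and from -5.0 kcal/mol to -2.4 kcal/mol lie four in five; where no class is known, take 3.8 kcal/mol off the electronic reaction energy and keep a margin of 1.4 kcal/mol. Among 110 counted steps of this class the median correction is -2.9 kcal/mol; -3.0 kcal/mol to -2.7 kcal/mol holds four in five; this step's own correction lies inside that range. Knowing the class sharpens the estimate: take 2.9 kcal/mol off the electronic reaction energy of a further step to reach the one with zero-point energy, margin 0.2 kcal/mol, as far as that range reaches from the median; neither margin says how accurate a reaction energy is at this level: each measures the spread of the correction. The coarser rule, worked on this step, gives -24.3 kcal/mol where the calculation has -23.3 kcal/mol: 1.0 kcal/mol apart, inside the coarser rule's margin of 1.4 kcal/mol. By the class's rule the estimate is -20.5 kcal/mol less 2.9 kcal/mol, or -23.4 kcal/mol: a gap of 0.1 kcal/mol to the computed -23.3 kcal/mol, inside that rule's margin of 0.2 kcal/mol; the nearer estimate is the class's. This step's electronic reaction energy is better taken from ωB97M-V/def2-TZVP, which on the same geometries gives -31.6 kcal/mol.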